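In `O=[C:2]=[CH:6]F.CO[C:3](OC)=[CH2:7]>>CO[C:3]1(OC)[C@@H:6](F)[C:2](=O)[CH2:7]1` two bonds have to be made, C6-C3 and C2-C7. Of the double bonds that the drawing shows on the left, C6-C2 and C7-C3 each drop to a single bond. As drawn, from left to right, this step is a [2+2] cycloaddition of a ketene with an alkene to a cyclobutanone.

On the left stands `O=[C:2]=[CH:6]F`, a ketene with a fluorine atom on its terminal carbon: C2 carries a double bond to oxygen and a double bond to C6, and C6 carries the fluorine and one hydrogen. Its partner `CO[C:3](OC)=[CH2:7]` is an alkene in which C3 carries two methoxy groups and C7 is a methylene end with two hydrogens. On the right stands one molecule, `CO[C:3]1(OC)[C@@H:6](F)[C:2](=O)[CH2:7]1`, built on a four-membered carbon ring. In it C3 is joined to C6 and C7, and C2 is joined to C6 and C7, with C2 as the carbonyl carbon. C6 now has four different neighbours, namely fluorine, hydrogen, C2 and C3, and the drawing fixes one configuration there. Neither reactant carries a stereocentre as drawn.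

The energies are electronic, in the gas phase; each reaction energy is taken between the separate, relaxed molecules of the two sides; the geometries come from B3LYP-D3(BJ)/def2-SVP and stay the same at both levels. From B3LYP/def2-SVP to B3LYP-D3(BJ)/def2-SVP this step's reaction energy goes from -32.4 kcal/mol to -38.0 kcal/mol: the reaction energy shifts by -5.6 kcal/mol. Over 85 counted steps of this class, shifts run from -7.5 kcal/mol to -5.0 kcal/mol in eight cases of ten, with a median of -6.2 kcal/mol; this step, one of those counted, lies inside that span. For a further step in this class, its reaction energy at B3LYP/def2-SVP less 6.2 kcal/mol stands for the one at B3LYP-D3(BJ)/def2-SVP, give or take 1.3 kcal/mol, as far as that span reaches from the median; it is the shift's spread that the margin measures: how near either level comes to the true value is another matter. This step by the rule: -32.4 kcal/mol less 6.2 kcal/mol comes to -38.6 kcal/mol; the value computed at B3LYP-D3(BJ)/def2-SVP is -38.0 kcal/mol; the difference, 0.6 kcal/mol, is inside the margin.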